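The bonds to be made and broken in `C[S@@:9](=[O:7])[C:8]1(c2ccco2)CCC[CH2:3]1>>C[S:9][OH:7].c1coc([C:8]2=[CH:3]CCC2)c1` are H3-O7, which forms, and H3-C3 and C8-S9, which break. As drawn, from left to right, this step is a sulfoxide syn elimination. The reactant, `C[S@@:9](=[O:7])[C:8]1(c2ccco2)CCC[CH2:3]1`, is a sulfoxide: S9 carries a methyl group, the doubly bonded oxygen O7 and the ring carbon C8, and it is drawn with a defined configuration. C8 belongs to a cyclopentane ring and also bears a furyl group, attached through the furan carbon next to the furan oxygen. C3, a ring neighbour of C8, is a methylene carbon, and H3 is one of its two hydrogens. H3 passes from C3 to O7. One product, `C[S:9][OH:7]`, is methanesulfenic acid, in which S9 holds the methyl group and O7 by single bonds. With S9 gone from C8 and H3 gone from C3, C3-C8 rises to a double bond. The other product, `[CH:3]1=[C:8](c2ccco2)CCC1`, is a cyclopentene with the furyl group on the alkene carbon C8 and a hydrogen on C3. The level is B3LYP-D3(BJ)/def2-SVP throughout, and the kind of energy is electronic; every structure stays as optimised in the gas phase; a solvent model changes the energy alone; each barrier stands above the reactant at its lowest located minimum. In the gas phase this step's barrier is 15.4 kcal/mol; in a conductor-like polarizable continuum model of acetonitrile it is 16.7 kcal/mol; the shift with the change of medium is +1.3 kcal/mol. Looking at all 127 counted steps of this class, this change of medium moves the barrier by +2.0 kcal/mol in the median; +0.8 kcal/mol to +3.0 kcal/mol covers eight of ten steps; this step is not one of the counted; it lies within that span. When a further step of the class is taken up, the barrier in the conductor-like model of acetonitrile is estimated as the one in the gas phase plus 2.0 kcal/mol; that estimate has a margin of 1.2 kcal/mol (so far does the span reach from its median); the margin tells how well the one medium's barrier can stand in for the other's, nothing on the continuum model's accuracy; more than half of the median shift is margin here (1.2 kcal/mol of 2.0 kcal/mol): the direction carries to a further step, the size much less so. For the step at hand, 15.4 kcal/mol plus 2.0 kcal/mol gives 17.4 kcal/mol, while the conductor-like model of acetonitrile gives 16.7 kcal/mol, so that 0.7 kcal/mol lies between the two, inside the margin; without the 2.0 kcal/mol of the rule the gap is 1.3 kcal/mol. B3LYP-D3(BJ)/def2-SVP puts this step's gas-phase barrier too low: on the same geometries ωB97M-V/def2-TZVP gives 30.4 kcal/mol.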